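Consider the reactant end of the path, before any bond has started to change. The step as drawn is `C[Se@@:2](=[O:6])[CH2:8]/[CH:4]=[CH:9]/c1ccccc1>>C[Se:2][O:6][C@@H:9](c1ccccc1)[CH:4]=[CH2:8]`. As drawn, from left to right, this step is a [2,3]-sigmatropic rearrangement of an allylic sulfoxide or selenoxide (the Mislow-Evans type).

The reactant, `C[Se@@:2](=[O:6])[CH2:8]/[CH:4]=[CH:9]/c1ccccc1`, is a selenoxide. Its selenium atom, Se2, carries a methyl group, the doubly bonded oxygen O6 and the methylene carbon C8, and it is drawn as a stereocentre. C8 is joined to C4, and C4 is joined by a double bond to C9. C4 and C9 each bear one hydrogen, and C9 also bears a phenyl group. The three-carbon chain therefore has selenium on one end, at C8, and the aromatic ring on the other, at C9. In this structure O6 is bonded to selenium alone, and C9 has no bond to any oxygen.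

The product, `C[Se:2][O:6][C@@H:9](c1ccccc1)[CH:4]=[CH2:8]`, holds the same atoms in a different connection. Selenium now carries two single bonds, one to the methyl group and one to O6. O6 in turn is bonded to C9, which bears the phenyl group, one hydrogen and C4. C4 is joined by a double bond to C8, now a terminal methylene end with no bond to selenium. C9 is drawn as a stereocentre here, so the stereocentre of the drawn structures passes from Se2 to C9.

Reading the two structures side by side gives the account of the step. The new bond C9-O6 forms, and C8-Se2 breaks. C4-C8 rises to a double bond, while C9-C4 drops to a single bond. Se2-O6 also drops to a single bond. One bond thus forms and one breaks, and three others change their order, all in the same step. The bonds to the methyl group and to the phenyl group stand unchanged between the two drawn structures. At the saddle point the reacting atoms Se2, O6, C9, C4 and C8 form a ring of five atoms.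

Counted from the minimum at the reactant end of the path, the energies are electronic, at B3LYP-D3(BJ)/def2-SVP in the gas phase; how far a bond has come is measured by the share made of its change in Wiberg bond order from end to end of the path. 8.3 kcal/mol is the barrier, -13.7 kcal/mol the reaction energy. The saddle point has C9-O6 at 2.13 Å (bond order 0.31) and C8-Se2 at 2.60 Å (bond order 0.34). On the mean the two forming and breaking bonds have come 43% of their way at the saddle point; the 43 steps of its class computed alike show a median of 45%, eight of ten between 39% and 48%: this step lies inside that span. Of these steps the half with a reaction energy of -10.6 kcal/mol or under has its saddle points at a median of 42%, the other half at 47%: in this class the bonds have come less far at the saddle points of the more downhill steps; this step is of the more downhill half. Three classes computed alike, in the order of their median reaction energies, each with that median and with the median of how far the bonds have come at its saddle points: 206 steps of the kind a loss of carbon dioxide from a dioxazolone to an isocyanate (the Lossen type): -46.1 kcal/mol, 45%; this step's own class, 43 steps: -10.6 kcal/mol, 45%; 383 steps of the kind an azide-tetrazole ring closure: +0.9 kcal/mol, 36%. A next step of this step's class has 6 points to allow for around the class's median: eight of ten or more of its steps keep within that; less far the more downhill that next step is. On the same geometries the more reliable ωB97M-V/def2-TZVP gives this step a barrier of 16.4 kcal/mol. At ωB97M-V/def2-TZVP the median reaction energy for this step's class would be about -2 kcal/mol in place of -10.6 kcal/mol. At ωB97M-V/def2-TZVP the median reaction energy for the azide-tetrazole ring closure would be about -5 kcal/mol in place of +0.9 kcal/mol, so over half of the steps counted for it are downhill, not uphill.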